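The ring of atoms in which the bonds change can be read straight off the reaction as drawn: `C[N-:3][N+:8]#[C:5]C(F)(F)F.NC(=O)[CH:6]=[CH2:7]>>C[N:3]1[N:8]=[C:5](C(F)(F)F)[C@H:6](C(N)=O)[CH2:7]1`. I take the two molecules one at a time. The nitrile imine `C[N-:3][N+:8]#[C:5]C(F)(F)F` is a chain of three atoms, N3, N8 and C5. N3 carries a methyl group and the formal negative charge. N8 carries the formal positive charge and is joined to C5 by a triple bond, and C5 carries the trifluoromethyl group. The other molecule is acrylamide, `[CH2:7]=[CH:6]C(N)=O`, with a carbon-carbon double bond between C6 and C7. C6 bears the amide group, and C7 is the methylene end.

Now lay the three-atom chain over the two alkene carbons, as the labels say. C5 meets C6, the carbon with the amide group, and N3 meets C7, the methylene end. Five atoms then stand in a ring at the transition state: N3, N8, C5, C6 and C7. At this saddle point the amide carbonyl group is s-cis to the reacting C6-C7 double bond. Two bonds form, C5-C6 and N3-C7. C5-N8 drops to a double bond, and C6-C7 drops to a single bond. N3-N8 is drawn as a single bond on both sides of the arrow. The formal charges on N3 and N8 are gone from the drawn product, `C[N:3]1[CH2:7][C@@H:6](C(N)=O)[C:5](C(F)(F)F)=[N:8]1`. Nothing leaves in this step: every atom of both molecules ends up in that one structure, a five-membered ring with the methyl group on N3.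

Each number in a solvent rests on single points at the gas-phase geometries, in electronic energy at B3LYP-D3(BJ)/def2-SVP, and is set against the gas phase; the barrier is counted from the complex of the two partners; up to 0.5 kcal/mol counts as about the same. For this ring closure the calculation gives a barrier of 5.1 kcal/mol in the gas phase. The ring holds one double bond, between N8 and C5. With the conductor-like model, acetonitrile raises the barrier by 1.0 kcal/mol; toluene raises it by 0.6 kcal/mol. The trifluoromethyl group stays on C5 from start to end of the step. With SMD, acetonitrile raises the barrier by 1.2 kcal/mol; toluene raises it by 0.7 kcal/mol. C6 keeps its amide group and is the one stereocentre drawn in the product. Which of the two continuum models is used, the conductor-like one or SMD, moves the barrier by no more than 0.5 kcal/mol for either solvent. By charge is meant the IAO charge. The labelled atoms are N3, N8 and C5 of the nitrile imine and C6 and C7 of the acrylamide; at them C5-C6 and N3-C7 form, C5-N8 drops to a double bond and C6-C7 drops to a single bond. The labelled atoms bear 0.14 e less charge, whatever its sign, at the transition state than at the reactant end of the path. Of every 100 steps computed alike whose labelled atoms bear over 0.10 e less charge, signs aside, at the transition state, acetonitrile in the conductor-like model lowers the barrier in 31, leaves it about the same in 36 and raises it in 33: this step is one of the 33 with the higher barrier; in SMD acetonitrile raises this step's barrier.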